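`C/[C:8](N)=[CH:5]\C[N:6]=[C:3]=O`

Before any number is trusted, it has to be clear which atoms are involved. The ring in which the bonds change has four members: C8, C3, N6 and C5. In the reactant `C/[C:8](N)=[CH:5]\C[N:6]=[C:3]=O` two of its sides exist already. C8 and C5 are the two carbons of the alkene; C8 carries a methyl group and an amino group, C5 carries a hydrogen and the methylene group. N6 and C3 are the nitrogen and the carbon of the isocyanate group, and the same methylene group ties N6 to C5. The other two sides of the ring are missing.

The product `C[C:8]1(N)[C:3](=O)[N:6]2C[CH:5]21` has them. C8-C3 forms and C5-N6 forms. C8-C5 drops to a single bond, and N6-C3 drops to a single bond as well. As drawn, the product holds a four-membered ring with the carbonyl group in it, and a three-membered ring made of N6, the methylene carbon and C5; the two rings share the new bond C5-N6.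

What has to be known, then? How high does the energy stand at the top of the path? Where in the stretch of bond changes does the transition state lie? How long are the two new bonds there, and how much bond is in each? Do the two new bonds close in one motion, or does one of them run in front of the other? And what is still open near the product end?

None of these questions can be put without conventions. For the energies: unless something else is named, an energy here is an electronic energy at B3LYP-D3(BJ)/def2-SVP in the gas phase, and a barrier is counted from the minimum at the reactant end of the path. For the bonds: by bond order is meant the Wiberg bond order in the IAO basis, by charge the IAO charge.

The place to look at is the top of the path, and there the two gaps across the ring, from C8 to C3 and from C5 to N6. As for its position, the transition state comes at 49% of the stretch of the path in which the bonds change. Right beside it, 51% into the stretch of the path in which the bonds change, the electronic energy at B3LYP-D3(BJ)/def2-SVP in the gas phase stands at 60.7 kcal/mol above the minimum at the reactant end of the path; C8-C3 is 1.70 Å long (bond order 0.65), C5-N6 is 2.04 Å long (0.37).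

A sceptic then asks what the height of the top itself is, and whether a second level of theory on the same geometry tells it differently. The path's own top amounts to a barrier of 60.8 kcal/mol in electronic energy above the minimum at the reactant end of the path at B3LYP-D3(BJ)/def2-SVP in the gas phase. The second treatment yields a barrier of 57.5 kcal/mol in electronic energy above the minimum at the reactant end of the path at ωB97M-V/def2-TZVP//B3LYP-D3(BJ)/def2-SVP in the gas phase.

Next comes the product end, where the thing to check is whether both gaps have reached the length of a bond and where the energy stands. In the calculation, 97% into the stretch of the path in which the bonds change, the electronic energy at B3LYP-D3(BJ)/def2-SVP in the gas phase stands at 47.6 kcal/mol above the minimum at the reactant end of the path; C8-C3 is 1.54 Å long (bond order 0.89), C5-N6 is 1.66 Å long (0.80).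

One question is still open: which of the two new bonds goes in front? Over the whole stretch, along the path C5-N6 lags behind C8-C3.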